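The forecaster thought first about how the two ends of this chain would reach each other. The step as drawn runs `C[Si](C)(C)O/[CH:2]=[CH:6]\[CH2:7][O:5][C:9]#[N:1]>>C[Si](C)(C)O[C@@H:2]([CH:6]=[CH2:7])[N:1]=[C:9]=[O:5]`.

The step drawn here, read from left to right, is a [3,3]-sigmatropic rearrangement of an allylic cyanate or thiocyanate to an isocyanate or isothiocyanate.

What do the structures show? In the reactant a trimethylsilyl group sits on an oxygen, and that oxygen is bonded to C2. C2 is double-bonded to C6, and C6 is bonded to C7. C7 carries O5, and O5 carries C9, which is triple-bonded to N1. In the product C2 carries both the silyloxy oxygen and N1, while C6 and C7 form a terminal double bond. So N1-C2 forms and O5-C7 breaks. C7-C6 and C9-O5 rise to double bonds, C6-C2 drops to a single bond and N1-C9 drops to a double bond. The six atoms N1, C9, O5, C7, C6 and C2 make up the ring of reacting atoms.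

Where should the transition state stand on the path? The forecaster reasoned that a cumulated isocyanate should be far more stable than a cyanate ester. It concluded that the saddle point should come early and look like the reactant.

How high should the barrier be? The forecaster reasoned that loosening O5-C7 should put partial allyl-cation character over C7, C6 and C2 and partial anionic character on the cyanate fragment. It argued that the oxygen donor on C2 should stabilize that charge pattern. It expected a barrier below that of a plain allyl cyanate.

What should the two changing bonds measure? The forecaster expected O5-C7 to be stretched only in part at an early saddle point. It expected N1-C2 to be still long there.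

Now the energies. Unless the sentence names something else, read every energy as electronic energy at ωB97M-V/def2-TZVP on geometries from B3LYP-D3(BJ)/def2-SVP in the gas phase and every barrier as measured from the reactant at its lowest located minimum. The step as a whole comes with a -23.2 kcal/mol reaction energy at ωB97M-V/def2-TZVP//B3LYP-D3(BJ)/def2-SVP in the gas phase, in electronic energy, between the reactant and the product, each at its lowest located minimum. Level after level on the same structures (the saddle point and the minima on both sides, from B3LYP-D3(BJ)/def2-SVP), the barrier in electronic energy above the reactant at its lowest located minimum in the gas phase reads 8.9 kcal/mol at B3LYP-D3(BJ)/def2-SVP, 15.9 kcal/mol at M06-2X/6-31G(d), 14.4 kcal/mol at M06-2X/def2-TZVP, 11.3 kcal/mol at ωB97X-D/6-311+G(d,p) and 12.4 kcal/mol at ωB97M-V/def2-TZVP. The blind forecast of 20.0 kcal/mol for the barrier in electronic energy above the reactant at its lowest located minimum at ωB97M-V/def2-TZVP//B3LYP-D3(BJ)/def2-SVP in the gas phase lies 7.6 kcal/mol over the calculated value.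

What lies between the two ends? The path runs in one stage, through a saddle point with a single imaginary frequency of 218i cm-1. In that mode, O5-C7 makes up 67% of the stretching of the two forming and breaking bonds in the imaginary mode, and N1-C2 makes up 33% of the stretching of the two forming and breaking bonds in the imaginary mode.

What do the two bonds measure there? The breaking bond starts the path as O5-C7 measuring 1.50 Å at the reactant end of the path, and the saddle point has O5-C7 measuring 2.04 Å at the transition state. The forecast of 1.95 Å for O5-C7 is 0.09 Å shorter than the calculated value and counts as a hit.

The forming bond comes next. The path ends with N1-C2 measuring 1.46 Å at the product end of the path, and the optimised saddle point has N1-C2 measuring 2.71 Å at the transition state. The forecast of 2.25 Å for N1-C2 is 0.46 Å shorter than the calculated value.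

How far has the bonding changed at that point? The bond orders are of Wiberg's kind, in the IAO basis and the charges are IAO charges, at B3LYP-D3(BJ)/def2-SVP. The saddle point carries a bond order of 0.08 for N1-C2 at the transition state and a bond order of 0.33 for O5-C7. The other ring bonds stand at a bond order of 1.48 for C9-O5, a bond order of 1.43 for C7-C6 and a bond order of 2.44 for N1-C9, and the list closes with a bond order of 1.44 for C6-C2. N1-C2 has covered 8% of the way to its product bond order, and O5-C7 has covered 59% of the way to its product bond order. On average the two forming and breaking bonds stand at 34% of their change in bond order, with a synchronicity of 0.25 at the transition state. The blind forecast that the transition state would be early holds: the saddle point is early.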